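Question: how does the keto acid `CC(=O)CC(O)(O)C(=O)O` pass along its path to the cyclopropane `CC1(O)CC1(O)O` and carbon dioxide, where on that path is the transition state, and how high is the barrier?

Start with the drawn structures, `C[C:2](C[C:7](O)(O)[C:4](=O)[OH:8])=[O:1]>>C[C:2]1([OH:1])C[C:7]1(O)O.O=[C:4]=[O:8]`. C7 carries two hydroxyl groups and the carboxylic acid group, whose carbon is C4 and whose acidic oxygen O8 bears H8. A methylene group joins C7 to the ketone carbon C2, which carries a methyl group and the carbonyl oxygen O1. Four bonds change as drawn. C7-C4 breaks and sets carbon dioxide free. O8-H8 breaks. O1-H8 forms, making a hydroxyl group on C2. C7-C2 forms, and with the methylene carbon between these two atoms a ring of three carbons closes. The reacting atoms O1, C2, C7, C4, O8 and H8 make up a ring of six atoms in the transition state.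

What would one expect from the structures alone? The forecaster reasoned that the three-membered ring bearing three hydroxyl groups makes the product costly, so the barrier should stand above that of a simple loss of carbon dioxide. It reasoned that the departure of carbon dioxide would be the driving motion and would give C7 its nucleophilic character. The forecaster thought that O1 would pull H8 off O8 only once C7 approaches C2, so it expected C7-C4 to change before O1-H8. The forecaster judged the reaction to be uphill, so the transition state should resemble the product and sit late. It pictured an early release of carbon dioxide and a late closure with proton transfer, which should give the path two stages through one saddle.

Now follow the path. Two conventions come in here: the level is B3LYP-D3(BJ)/def2-SVP in the gas phase and the energies are given in electronic energy, unless something else is named; a barrier is counted from the minimum at the reactant end of the path, and by bond order is meant the Wiberg bond order in the IAO basis, by charge the IAO charge.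

At the start of the stretch the things to look at are the four changing bonds and the energy already spent. The calculation gives this starting position: 1% into the stretch of the path in which the bonds change, the electronic energy at B3LYP-D3(BJ)/def2-SVP in the gas phase stands at 34.0 kcal/mol above the minimum at the reactant end of the path; C7-C2 is 2.20 Å long (bond order 0.06), O1-H8 is 1.54 Å long (0.14), C7-C4 is 1.82 Å long (0.74), O8-H8 is 0.99 Å long (0.70).

Where does the top of the path lie? According to the calculation, the transition state lies at 30% of the stretch of the path in which the bonds change. There the molecule shows the proton and the two carbon contacts as follows: 30% into the stretch of the path in which the bonds change, the electronic energy at B3LYP-D3(BJ)/def2-SVP in the gas phase stands at 53.4 kcal/mol above the minimum at the reactant end of the path; C7-C2 is 2.06 Å long (bond order 0.26), O1-H8 is 1.04 Å long (0.62), C7-C4 is 2.12 Å long (0.40), O8-H8 is 1.46 Å long (0.23). For the proton against the ring closure, O1-H8 is further along than C7-C2 at the transition state, and at the transition state, O8-H8 is further along than C7-C2.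

How high is the top? The calculation gives a barrier of 53.4 kcal/mol in electronic energy above the minimum at the reactant end of the path at B3LYP-D3(BJ)/def2-SVP in the gas phase. With the second functional on the same geometry it gives a barrier of 59.2 kcal/mol in electronic energy above the minimum at the reactant end of the path at ωB97M-V/def2-TZVP//B3LYP-D3(BJ)/def2-SVP in the gas phase. On the height: the blind forecast of 47.0 kcal/mol for the barrier in electronic energy above the minimum at the reactant end of the path at B3LYP-D3(BJ)/def2-SVP in the gas phase came out 6.4 kcal/mol too low.

On the position of the saddle: the blind forecast that the transition state would be late does not hold: judged by how far the bond changes have come, the transition state is central.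

What do the individual bonds do along the stretch? For the proton, O1-H8 is half changed at 22% of the stretch of the path in which the bonds change, and O8-H8 is half changed at 22% of that stretch. For the carbon skeleton, C7-C4 is half changed at 27% of that stretch, and C7-C2 is half changed at 54% of that stretch. The proton thus moves earlier than the forecaster pictured, ahead of the ring closure rather than with it. On the sequence of the departing carbon dioxide and the arriving proton: the blind forecast that C7-C4 would change before O1-H8 along the path has the numbers leaning against it: they put O1-H8 ahead, though not by enough on every measure for a firm call.

On the shape of the path: the forecast that the path would run in two stages does not hold: the path runs in one stage.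

Beyond the top, the thing to look at is the closing three-membered ring and the distance of carbon dioxide from C7. Toward the product end the calculation gives this position: 76% into the stretch of the path in which the bonds change, the electronic energy at B3LYP-D3(BJ)/def2-SVP in the gas phase stands at 43.2 kcal/mol above the minimum at the reactant end of the path; C7-C2 is 1.75 Å long (bond order 0.67), O1-H8 is 0.97 Å long (0.80), C7-C4 is 2.55 Å long (0.07), O8-H8 is 1.80 Å long (0.06).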